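`CC(C)(C)O[C:1]1=[CH:6][CH2:9][CH2:3]1`

A tert-butoxy group sits on C1 of a four-membered carbon ring, attached through its oxygen atom, and it is the one substituent on that ring: `CC(C)(C)O[C:1]1=[CH:6][CH2:9][CH2:3]1>>CC(C)(C)O[C:1]([CH:6]=[CH2:9])=[CH2:3]`. As drawn, from left to right, this step is an electrocyclic ring opening of a cyclobutene. In the reactant the ring atoms run C1, C6, C9, C3, and C3 is bonded back to C1. C1 and C6 share the one double bond of the ring. C1 carries the ether oxygen and no hydrogen, C6 carries one hydrogen, and C9 and C3 are methylene carbons with two hydrogens each. All four ring carbons are reacting atoms, so the oxygen stands directly on one of them, while the neighbours of C1 within the ring, C6 and C3, bear hydrogen alone. The oxygen is bonded in turn to a tertiary carbon with three methyl groups, and no bond of this tert-butyl part changes. The one bond that breaks is C9-C3, the single bond between the two methylene carbons, on the side of the ring opposite C1-C6. No new connection between atoms appears: the other three changes are changes of bond order. C9-C6 rises to a double bond, C1-C3 rises to a double bond, and C6-C1 drops to a single bond. One molecule gives one molecule of the same composition, eight carbon atoms and one oxygen atom on each side. The product is a diene with no ring: C3 and C9 are its two terminal methylene carbons, and C1, still bearing the tert-butoxy group, is joined by a single bond to C6, which still bears its one hydrogen.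

Counted from the reactant at its lowest located minimum; in this class one molecule passes through the saddle point; all at B3LYP-D3(BJ)/def2-SVP in the gas phase, the geometries and harmonic frequencies too. Added here is the change in zero-point energy, the energy that a molecule's vibrations keep even at absolute zero. In electronic energy 36.9 kcal/mol, with zero-point energy 34.9 kcal/mol: this reaction's correction comes to -2.0 kcal/mol. 208 reactions of the class are counted: their median correction is -1.8 kcal/mol, and four of five run from -2.1 kcal/mol to -1.6 kcal/mol. Taking 1.8 kcal/mol off the electronic barrier of each of these reactions gave the one with zero-point energy to within 0.3 kcal/mol in at least four cases in five: the margin to keep. For this reaction the median correction gives 35.1 kcal/mol, the computed barrier 34.9 kcal/mol: a gap of 0.2 kcal/mol, inside the margin.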